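`COC(=O)[C:5]1=[C:1]([N+](=O)[O-])[C@H:3]2O[C@@H:2]1[CH:6]=[CH:8]2`

The ester group sits on C5 and the nitro group on C1, the two carbons of the ring double bond. Beside them stand the bridgehead carbons C2 and C3, linked through the bridging oxygen, while C6 and C8 carry only hydrogen. The step as drawn is `COC(=O)[C:5]1=[C:1]([N+](=O)[O-])[C@H:3]2O[C@@H:2]1[CH:6]=[CH:8]2>>COC(=O)[c:5]1[c:1]([N+](=O)[O-])[cH:3]o[cH:2]1.[CH:8]#[CH:6]`. C3-C8 and C2-C6 break, C3-C1 and C5-C2 rise to double bonds, C1-C5 drops to a single bond, and C6-C8 ends as the triple bond of the departing alkyne. The step drawn here, read from left to right, is a retro-Diels-Alder loss of an alkyne from a 7-oxanorbornadiene to a furan.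

From these structures the forecaster reasoned that the two breaking bonds would have to stretch before the emerging furan could pay anything back. It expected conjugation of the nitro and ester groups with the new ring to ease the transition state slightly. The forecaster also reasoned that a small, unstabilized alkyne should give less driving force than a substituted one. It thought that two carbon-carbon bonds with little asymmetry to guide them should still demand activation. For the overall step, the forecaster expected the recovered furan ring to soften the cost, yet it reasoned that exchanging two carbon-carbon single bonds for two extra pi bonds should remain uphill in electronic terms.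

The first question is how high the saddle point lies. Energies are given in electronic energy at ωB97M-V/def2-TZVP//B3LYP-D3(BJ)/def2-SVP in the gas phase, unless something else is named, and a barrier is counted from the reactant at its lowest located minimum. The calculation finds a barrier in electronic energy above the reactant at its lowest located minimum at ωB97M-V/def2-TZVP//B3LYP-D3(BJ)/def2-SVP in the gas phase that comes to 40.8 kcal/mol. The blind forecast of 31.0 kcal/mol for the barrier in electronic energy above the reactant at its lowest located minimum at ωB97M-V/def2-TZVP//B3LYP-D3(BJ)/def2-SVP in the gas phase came out 9.8 kcal/mol too low.

The kinds of energy can now be taken in turn. With vibration at its zero point, the step has a barrier in electronic energy with zero-point energy above the reactant at its lowest located minimum at ωB97M-V/def2-TZVP//B3LYP-D3(BJ)/def2-SVP in the gas phase that comes to 37.5 kcal/mol. The enthalpy of activation is the enthalpy difference between the saddle point and the reactant at constant pressure, with zero-point and thermal energy included. On that scale the step shows a barrier in enthalpy above the reactant at its lowest located minimum at ωB97M-V/def2-TZVP//B3LYP-D3(BJ)/def2-SVP in the gas phase that comes to 38.1 kcal/mol. For the harmonic treatment, the computed value is a barrier in free energy (harmonic, 1 atm) above the reactant at its lowest located minimum at ωB97M-V/def2-TZVP//B3LYP-D3(BJ)/def2-SVP in the gas phase that comes to 36.8 kcal/mol. Going from electronic energy to free energy (harmonic, 1 atm) at B3LYP-D3(BJ)/def2-SVP in the gas phase lowers the barrier, counted from the reactant at its lowest located minimum, by 4.0 kcal/mol. With the low modes handled after Grimme, the step has a barrier in free energy (low modes after Grimme, 1 atm) above the reactant at its lowest located minimum at ωB97M-V/def2-TZVP//B3LYP-D3(BJ)/def2-SVP in the gas phase that comes to 37.0 kcal/mol. At the other standard state, the harmonic treatment has a barrier in free energy (harmonic, 1 M) above the reactant at its lowest located minimum at ωB97M-V/def2-TZVP//B3LYP-D3(BJ)/def2-SVP in the gas phase that comes to 36.8 kcal/mol, and the Grimme treatment has a barrier in free energy (low modes after Grimme, 1 M) above the reactant at its lowest located minimum at ωB97M-V/def2-TZVP//B3LYP-D3(BJ)/def2-SVP in the gas phase that comes to 37.0 kcal/mol.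

There remains the place where the step leads. The path closes on a reaction energy of 12.9 kcal/mol in electronic energy between the minima at the two ends of the path at ωB97M-V/def2-TZVP//B3LYP-D3(BJ)/def2-SVP in the gas phase. The geometry level has a reaction energy of 9.8 kcal/mol in electronic energy between the minima at the two ends of the path at B3LYP-D3(BJ)/def2-SVP in the gas phase. Taken apart, the two sides show a reaction energy of 16.9 kcal/mol in electronic energy between the separate, relaxed molecules of the two sides at ωB97M-V/def2-TZVP//B3LYP-D3(BJ)/def2-SVP in the gas phase. The blind forecast of 7.0 kcal/mol for the reaction energy in electronic energy between the separate, relaxed molecules of the two sides at ωB97M-V/def2-TZVP//B3LYP-D3(BJ)/def2-SVP in the gas phase came out 9.9 kcal/mol too low.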